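`CC(=O)[C:3]#[N+:2][N-:7]C.CC(=O)N[C:4](C)=[CH2:5]`

Five atoms make up the ring in which the bonds change: C3, N2 and N7 from one partner, C4 and C5 from the other. Read around the ring, they run C3, N2, N7, C5, C4 and back to C3. The reaction as drawn is `CC(=O)[C:3]#[N+:2][N-:7]C.CC(=O)N[C:4](C)=[CH2:5]>>CC(=O)N[C@@:4]1(C)[C:3](C(C)=O)=[N:2][N:7](C)[CH2:5]1`. As drawn, from left to right, this step is a 1,3-dipolar cycloaddition of a nitrile imine to an alkene.

One partner, `C[N-:7][N+:2]#[C:3]C(C)=O`, holds a chain of three atoms running from C3 through N2 to N7. C3 carries an acetyl group and is triple-bonded to N2, which bears a formal positive charge. N7 bears a formal negative charge and a methyl group. The other partner, `[CH2:5]=[C:4](C)NC(C)=O`, has a double bond between C4 and C5. C5 is a methylene end, and C4 carries a methyl group and the nitrogen of an acetamide group.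

The drawing fixes which bonds must change. Two bonds form, C3-C4 and N7-C5, so the two ends of the chain meet the two ends of the double bond. N2, the middle atom of the chain, receives neither new bond. C4-C5 drops to a single bond, and C3-N2 drops to a double bond. The product, `CC(=O)N[C@:4]1(C)[CH2:5][N:7](C)[N:2]=[C:3]1C(C)=O`, has a ring of five atoms and carries no formal charges. The acetyl group on C3, the methyl group on N7, and the methyl group and amide nitrogen on C4 all lie outside that ring.

The path can now be followed from the reactant end. Unless something else is named, barriers are counted from the complex of the two partners and given in electronic energy, in the gas phase, at B3LYP-D3(BJ)/def2-SVP. Bond orders are Wiberg bond orders in the IAO basis. The path has a single stage. The atoms to look at are the pairs C3 with C4 and N7 with C5: once 25% of the stretch of the path in which the bonds change lies behind, the electronic energy at B3LYP-D3(BJ)/def2-SVP in the gas phase has come to 13.9 kcal/mol above the complex of the two partners; C3-C4 measures 2.35 Å (bond order 0.20), N7-C5 measures 2.51 Å (0.15).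

Where does the transition state lie? The transition state is reached at 31% of the stretch of the path in which the bonds change. How high does it stand? The calculation gives a barrier of 14.1 kcal/mol at B3LYP-D3(BJ)/def2-SVP in the gas phase, in electronic energy, above the complex of the two partners, and beside it stands a barrier of 16.9 kcal/mol at ωB97M-V/def2-TZVP//B3LYP-D3(BJ)/def2-SVP in the gas phase, in electronic energy, above the complex of the two partners. How far have the two forming bonds changed at that saddle point? The two forming bonds have made 23% of their change in bond order at the transition state, on average: by that measure (under 40% early, over 60% late) it is early; where it lies on the way, in per cent of the stretch, is another measure.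

The same four atoms, C3, C4, N7 and C5, come up again: once 97% of the stretch of the path in which the bonds change lies behind, the electronic energy at B3LYP-D3(BJ)/def2-SVP in the gas phase has come to 32.9 kcal/mol below the complex of the two partners; C3-C4 measures 1.57 Å (bond order 0.93), N7-C5 measures 1.70 Å (0.87). The point at 97% of that stretch is not the path's end: its energy stands 24.6 kcal/mol above the minimum at the product end of the path. The step carries a -57.5 kcal/mol reaction energy at B3LYP-D3(BJ)/def2-SVP in the gas phase, in electronic energy, between the minima at the two ends of the path.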